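The cyanomethyl member: `CO[C:7]1=[CH:5][C:1](=O)[C@@H:6]1CC#N>>CO/[C:7]([CH:5]=[C:1]=O)=[CH:6]/CC#N`. The acetoxy member: `CO[C:7]1=[CH:5][C:1](=O)[C@@H:6]1OC(C)=O>>CO/[C:7]([CH:5]=[C:1]=O)=[CH:6]/OC(C)=O`. One class holds both reactions shown: taken from left to right as drawn, either one is an electrocyclic ring opening of a cyclobutenone to a vinylketene.

One group differs between the two structures, the one on C6: the cyanomethyl member carries a cyanomethyl group there, the acetoxy member an acetoxy group. Left-hand side, both members: a cyclobutenone, a ring of four carbons with a ketone and a ring double bond. Atom by atom: C1 is the ketone carbon, C5 its neighbour with one hydrogen, C7 the methoxy-bearing carbon double-bonded to C5, and C6 the saturated ring carbon bonded to C1 and C7, with one hydrogen and the varied group. Right-hand side, both members: an open chain, the vinylketene, with C1 as the ketene carbon.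

Bond changes, same for both: C1-C6 breaks, and the ring is gone. No new pair of atoms is joined. C1-C5 rises to a double bond. C7-C6 rises to a double bond. C5-C7 drops to a single bond.

The varied group stands directly on C6 on both sides, so on an atom whose bonds change: a saturated ring carbon on the left, an alkene carbon on the right. In the cyanomethyl member a methylene stands between C6 and the cyano group; in the acetoxy member an oxygen links C6 to the acetyl carbon.

The same structures, those optimised at B3LYP-D3(BJ)/def2-SVP, are used at both levels; for both members the reaction energy is taken between the reactant and the product, each at its lowest located minimum, right-hand side less left-hand side; neither the kind of energy nor the medium changes: each number is an electronic reaction energy in the gas phase; lower means more negative or less positive, and a lower member is named only where the two differ by more than 1.0 kcal/mol. The cyanomethyl member has a reaction energy of 2.1 kcal/mol at B3LYP/def2-SVP, the acetoxy member one of -1.2 kcal/mol: the acetoxy member is lower in reaction energy by 3.3 kcal/mol. At B3LYP-D3(BJ)/def2-SVP the cyanomethyl member shows a reaction energy of 2.2 kcal/mol, the acetoxy member one of -0.3 kcal/mol; the two differ by 2.5 kcal/mol, with the acetoxy member the lower. The difference, the acetoxy member's reaction energy less the cyanomethyl member's, is itself a reaction energy: that of a formal exchange, the acetoxy member's reaction run forwards and the cyanomethyl member's run backwards. The step from B3LYP/def2-SVP to B3LYP-D3(BJ)/def2-SVP changes the reaction energy of the cyanomethyl member by +0.1 kcal/mol and that of the acetoxy member by +0.9 kcal/mol: the difference goes from -3.3 kcal/mol to -2.5 kcal/mol, a change of 0.8 kcal/mol. The count for this class covers 350 pairs built from 307 reactions: by size, reaction energies shift by 0.6 kcal/mol in the median and differences change by 0.4 kcal/mol; eight in ten differences change by no more than 0.8 kcal/mol; ranking is possible at B3LYP/def2-SVP for 253 pairs: at B3LYP-D3(BJ)/def2-SVP the ranking comes out the same in 238, opposite in none, too close to call in 15; this pair is part of that count. Given a further pair from this class, the difference at B3LYP/def2-SVP is kept as the estimate at B3LYP-D3(BJ)/def2-SVP, with 0.8 kcal/mol either way covering eight cases out of ten; in 238 of the 253 ranked pairs the lower member stays the same; the 0.4 kcal/mol of a difference compares with 0.6 kcal/mol for a reaction energy on its own: larger, though not double; what is measured is the change of level, not the error of either level. In this pair the difference changes by 0.8 kcal/mol, within the rule's 0.8 kcal/mol; the acetoxy member stays the lower member, at B3LYP/def2-SVP and at B3LYP-D3(BJ)/def2-SVP.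

How often such an estimate holds was counted on some computed cases of the class; for further cases it may hold less often.

On the same geometries the more reliable ωB97M-V/def2-TZVP gives reaction energies of +4.4 kcal/mol for the cyanomethyl member and +3.2 kcal/mol for the acetoxy member. In electronic energy the step for the acetoxy member is therefore uphill, not downhill.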